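I start with the drawing and the groups on it: `F[C:4](=[CH2:6])/[CH:5]=[CH:9]/CCC/[CH:3]=[CH:1]/F>>F[C:4]1=[CH:5][C@@H:9]2CCC[C@@H:3]2[C@@H:1](F)[CH2:6]1`. Fluorine sits on C4, and C4 stands between the methylene end C6 and C5. The C5-C9 double bond comes next in that chain of carbons. C9 carries a tether of three methylene groups. That tether runs to C3. C3 is double-bonded to C1, and C1 carries the second fluorine. So I have two fluorines, each on a carbon of the reacting framework, and a tether that holds the two unsaturated parts in one molecule.

The step drawn here, read from left to right, is an intramolecular Diels-Alder reaction.

Now the bonds, one by one. C6-C1 forms. C9-C3 forms. That makes two new bonds. C4-C5 rises to a double bond. C6-C4 drops to a single bond, and so do C5-C9 and C1-C3. The product has a six-membered ring fused to a five-membered ring. That settles the structures.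

Three questions remain. How high is the barrier? What becomes of that number when the geometries stay and the level changes? Where does the step end?

I fix the convention now. Here the level is ωB97M-V/def2-TZVP//B3LYP-D3(BJ)/def2-SVP in the gas phase, energies are told in electronic energy and a barrier is measured from the reactant at its lowest located minimum, save where something else is named. The calculation puts the climb to the saddle point at a barrier of 31.2 kcal/mol above the reactant at its lowest located minimum, in electronic energy at ωB97M-V/def2-TZVP//B3LYP-D3(BJ)/def2-SVP in the gas phase.

Next I keep the geometries and change the level. With the saddle point and the minima on both sides kept as optimised at B3LYP-D3(BJ)/def2-SVP, the barrier in electronic energy above the reactant at its lowest located minimum in the gas phase comes to 25.9 kcal/mol at B3LYP-D3(BJ)/def2-SVP, 25.8 kcal/mol at B3LYP-D3(BJ)/6-31G(d), 28.8 kcal/mol at B3LYP-D3(BJ)/def2-TZVP, 28.2 kcal/mol at M06-2X/6-31G(d) and 31.2 kcal/mol at ωB97M-V/def2-TZVP.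

I take the shifts one at a time, each against the level of the geometries. From B3LYP-D3(BJ)/def2-SVP to B3LYP-D3(BJ)/6-31G(d)//B3LYP-D3(BJ)/def2-SVP the barrier, counted from the reactant at its lowest located minimum, moves by 0.1 kcal/mol: the two values count as about the same; both barriers are in electronic energy in the gas phase. On to the next one. From B3LYP-D3(BJ)/def2-SVP to B3LYP-D3(BJ)/def2-TZVP//B3LYP-D3(BJ)/def2-SVP the barrier, counted from the reactant at its lowest located minimum, rises by 2.9 kcal/mol; both barriers are in electronic energy in the gas phase. One shift remains. From B3LYP-D3(BJ)/def2-SVP to M06-2X/6-31G(d)//B3LYP-D3(BJ)/def2-SVP the barrier, counted from the reactant at its lowest located minimum, rises by 2.3 kcal/mol; both barriers are in electronic energy in the gas phase.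

Last question: the end of the step. The step has a reaction energy of -39.6 kcal/mol between the minima at the two ends of the path, in electronic energy at B3LYP-D3(BJ)/def2-SVP in the gas phase. It has a reaction energy of -43.5 kcal/mol between the minima at the two ends of the path, in electronic energy at ωB97M-V/def2-TZVP//B3LYP-D3(BJ)/def2-SVP in the gas phase.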